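The bonds at stake can be read off the reaction as drawn, `[CH:3]#[N+:9][O-:5].CC(C)(C)[C:4](c1ncco1)=[S:6]>>CC(C)(C)[C@:4]1(c2ncco2)[O:5][N:9]=[CH:3][S:6]1`. Two bonds form, C3-S6 and O5-C4. S6-C4 drops to a single bond, and C3-N9 drops to a double bond. In the starting molecules, C3 carries one hydrogen, N9 carries the positive formal charge and O5 the negative one, while C4 bears a tert-butyl group and an oxazole ring. The product contains a new ring of five atoms: C3, N9, O5, C4 and S6.

The step drawn here, read from left to right, is a 1,3-dipolar cycloaddition of a nitrile oxide to a thiocarbonyl group.

Two questions are open. How high is the saddle point on the way to that ring? And what becomes of the figure as the kind of energy changes?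

Take the height first. The level is ωB97M-V/def2-TZVP//B3LYP-D3(BJ)/def2-SVP in the gas phase and the energies are given in electronic energy, unless something else is named; a barrier is counted from the separated molecules. For this step the calculation finds a barrier in electronic energy above the separated molecules at ωB97M-V/def2-TZVP//B3LYP-D3(BJ)/def2-SVP in the gas phase that comes to 5.2 kcal/mol.

What happens to that figure once the vibrations of the molecules enter at their lowest level? The next kind of energy brings a barrier in electronic energy with zero-point energy above the separated molecules at ωB97M-V/def2-TZVP//B3LYP-D3(BJ)/def2-SVP in the gas phase that comes to 6.2 kcal/mol. Going from electronic energy to electronic energy with zero-point energy at B3LYP-D3(BJ)/def2-SVP in the gas phase moves the barrier, counted from the separated molecules, by 1.0 kcal/mol, which counts as about the same.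

And what of the thermal terms that lead to enthalpy? This saddle point stands at a barrier in enthalpy above the separated molecules at ωB97M-V/def2-TZVP//B3LYP-D3(BJ)/def2-SVP in the gas phase that comes to 5.5 kcal/mol. Going from electronic energy to enthalpy at B3LYP-D3(BJ)/def2-SVP in the gas phase moves the barrier, counted from the separated molecules, by 0.3 kcal/mol, which counts as about the same.

The free energy of activation is the free energy of the saddle point minus that of the separated molecules, each taken in a chosen standard state at a chosen temperature. How high is the step on that scale? With the harmonic treatment, the computed figure is a barrier in free energy (harmonic, 1 atm) above the separated molecules at ωB97M-V/def2-TZVP//B3LYP-D3(BJ)/def2-SVP in the gas phase that comes to 16.9 kcal/mol. Going from electronic energy to free energy (harmonic, 1 atm) at B3LYP-D3(BJ)/def2-SVP in the gas phase raises the barrier, counted from the separated molecules, by 11.7 kcal/mol.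

Two choices remain inside the free energy: the handling of the low modes and the standard state. What does the handling of the low modes do? Treating them after Grimme yields a barrier in free energy (low modes after Grimme, 1 atm) above the separated molecules at ωB97M-V/def2-TZVP//B3LYP-D3(BJ)/def2-SVP in the gas phase that comes to 17.5 kcal/mol.

What does the standard state do? The harmonic treatment now comes to a barrier in free energy (harmonic, 1 M) above the separated molecules at ωB97M-V/def2-TZVP//B3LYP-D3(BJ)/def2-SVP in the gas phase that comes to 15.0 kcal/mol. Both choices in place, the step stands at a barrier in free energy (low modes after Grimme, 1 M) above the separated molecules at ωB97M-V/def2-TZVP//B3LYP-D3(BJ)/def2-SVP in the gas phase that comes to 15.6 kcal/mol. Going from electronic energy to free energy (low modes after Grimme, 1 M) at B3LYP-D3(BJ)/def2-SVP in the gas phase raises the barrier, counted from the separated molecules, by 10.4 kcal/mol.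

Where does the step lead, once the ring is closed? The path has a reaction energy in electronic energy between the minima at the two ends of the path at ωB97M-V/def2-TZVP//B3LYP-D3(BJ)/def2-SVP in the gas phase that comes to -40.7 kcal/mol. It also shows a reaction energy in electronic energy between the minima at the two ends of the path at B3LYP-D3(BJ)/def2-SVP in the gas phase that comes to -30.7 kcal/mol.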